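Student: If a paper quotes a barrier for this cycloaddition, how much does that figure depend on the level at which it was obtained?

Tutor: Let us begin with the two molecules as drawn. One is `O=[C:1]=[CH:4]C(F)(F)F`. Its carbon C1 carries a doubly bonded oxygen on one side and is doubly bonded to C4 on the other, and C4 bears a hydrogen and the trifluoromethyl group. The other molecule is `C1CO[CH:5]=[CH:3]C1`, a six-membered ring with one oxygen in it. Its double bond runs between C3 and C5; C5 sits directly next to the ring oxygen, while C3 is attached to a methylene group of the ring.

Now look at the product, `O=[C:1]1[C@H:4](C(F)(F)F)[C@@H:5]2OCCC[C@H:3]12`. Two bonds form, C4-C5 and C1-C3. The atoms C1, C4, C5 and C3 then make up a four-membered ring, which shares the C3-C5 edge with the six-membered ring. The bond C4-C1 drops to a single bond, and C3-C5 drops to a single bond as well. The oxygen on C1 remains doubly bonded, so the product is a ketone, with the trifluoromethyl group on the ring carbon beside the carbonyl carbon.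

The structures of the saddle point and of the minima on both sides were optimised at B3LYP-D3(BJ)/def2-SVP, and every other level is a single energy evaluation on those structures. Before any energy, a word on the convention: barriers are counted from the separated molecules; unless something else is named they are given in electronic energy, in the gas phase, at B3LYP-D3(BJ)/def2-SVP.

How high is the climb at the level that gave the structures? The saddle point has a barrier in electronic energy above the separated molecules at B3LYP-D3(BJ)/def2-SVP in the gas phase that comes to 8.1 kcal/mol. What does the step release? The product side comes with a reaction energy in electronic energy between the separate, relaxed molecules of the two sides at B3LYP-D3(BJ)/def2-SVP in the gas phase that comes to -24.6 kcal/mol.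

What happens if we keep the method and exchange only the basis set? The single points yield a barrier in electronic energy above the separated molecules at B3LYP-D3(BJ)/6-31G(d)//B3LYP-D3(BJ)/def2-SVP in the gas phase that comes to 6.9 kcal/mol. Set against the starting value, in electronic energy in the gas phase, the change from B3LYP-D3(BJ)/def2-SVP to B3LYP-D3(BJ)/6-31G(d)//B3LYP-D3(BJ)/def2-SVP lowers the barrier, counted from the separated molecules, by 1.2 kcal/mol. For the whole step this level has a reaction energy in electronic energy between the separate, relaxed molecules of the two sides at B3LYP-D3(BJ)/6-31G(d)//B3LYP-D3(BJ)/def2-SVP in the gas phase that comes to -25.4 kcal/mol.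

And what if both parts of the name are different? Then the calculation finds a barrier in electronic energy above the separated molecules at M06-2X/6-311+G(d,p)//B3LYP-D3(BJ)/def2-SVP in the gas phase that comes to 12.8 kcal/mol, along with a reaction energy in electronic energy between the separate, relaxed molecules of the two sides at M06-2X/6-311+G(d,p)//B3LYP-D3(BJ)/def2-SVP in the gas phase that comes to -23.9 kcal/mol. As for the difference you asked about, in electronic energy in the gas phase, the change from B3LYP-D3(BJ)/def2-SVP to M06-2X/6-311+G(d,p)//B3LYP-D3(BJ)/def2-SVP raises the barrier, counted from the separated molecules, by 4.7 kcal/mol.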